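Two bonds have to be made in `CO[c:7]1o[cH:1][cH:2][cH:8]1.C1COC([CH:3]=[O:6])O1>>CO[C@:7]12O[C@H:1]([CH:2]=[CH:8]1)[C@@H:3](C1OCCO1)[O:6]2`: C1-C3 and C7-O6. Neither side of the drawing shows a bond lost outright. C3-O6 drops to a single bond. In the five-membered ring of the left-hand partner, C1-C2 and C8-C7 drop to single bonds, and C2-C8 rises to a double bond. C7 is the ring carbon that bears the methoxy group, and C1 is the ring carbon at the other side of the ring oxygen. C3 is the aldehyde carbon and O6 its oxygen. The ring oxygen stays bonded to both C1 and C7, so C7 in the product holds three oxygen atoms. As drawn, from left to right, this step is a hetero-Diels-Alder reaction of a diene with a heterodienophile. At the saddle point the reacting atoms form a ring of six atoms, and the arrangement is exo.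

The saddle point and the minima on both sides were optimised at B3LYP-D3(BJ)/def2-SVP in the gas phase, and every other level named here is a single point on those structures. How high does the saddle point stand, how far does that number differ from one level to another, and what becomes of the reaction energy? The level is B3LYP-D3(BJ)/def2-SVP in the gas phase, the energies are given in electronic energy and a barrier is counted from the separated molecules, unless something else is named. For the optimisation's own level, the calculation finds a barrier of 7.9 kcal/mol above the separated molecules, in electronic energy at B3LYP-D3(BJ)/def2-SVP in the gas phase. The step itself carries a reaction energy that comes to -6.4 kcal/mol between the separate, relaxed molecules of the two sides, in electronic energy at B3LYP-D3(BJ)/def2-SVP in the gas phase.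

The next level keeps the basis set of the optimisation. What does it make of the same saddle point? A single point on these structures yields a barrier of 14.9 kcal/mol above the separated molecules, in electronic energy at B3LYP/def2-SVP//B3LYP-D3(BJ)/def2-SVP in the gas phase. For the two sides of the step, the companion figure is a reaction energy that comes to 0.5 kcal/mol between the separate, relaxed molecules of the two sides, in electronic energy at B3LYP/def2-SVP//B3LYP-D3(BJ)/def2-SVP in the gas phase. Set against the optimisation's level, with B3LYP-D3(BJ)/def2-SVP as the reference, B3LYP/def2-SVP//B3LYP-D3(BJ)/def2-SVP gives a barrier, counted from the separated molecules, that is 7.0 kcal/mol higher, in electronic energy in the gas phase.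

The last level changes both the functional and the basis set. What stands there for the barrier and for the step as a whole? Its single point brings a barrier of 12.7 kcal/mol above the separated molecules, in electronic energy at M06-2X/def2-TZVP//B3LYP-D3(BJ)/def2-SVP in the gas phase. Beside that stands a reaction energy that comes to -8.2 kcal/mol between the separate, relaxed molecules of the two sides, in electronic energy at M06-2X/def2-TZVP//B3LYP-D3(BJ)/def2-SVP in the gas phase. Against the same reference, with B3LYP-D3(BJ)/def2-SVP as the reference, M06-2X/def2-TZVP//B3LYP-D3(BJ)/def2-SVP gives a barrier, counted from the separated molecules, that is 4.8 kcal/mol higher, in electronic energy in the gas phase.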